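The bonds that have to be made in `O=[C:4]=[CH:2]Cl.COc1ccccc1[CH:9]=[O:7]>>COc1ccccc1[C@H:9]1[C@@H:2](Cl)[C:4](=O)[O:7]1` are C2-C9 and C4-O7. As drawn, from left to right, this step is a [2+2] cycloaddition of a ketene with a carbonyl compound to a beta-lactone.

One reactant is chloroketene, a chain of three heavy atoms: a terminal oxygen, the central carbon C4, and C2, with a double bond on each side of C4. C2 carries a chlorine and a hydrogen. The other reactant is a benzaldehyde. Its aldehyde carbon C9 is double-bonded to O7, carries one hydrogen and is attached to a benzene ring, and a methoxy group stands on the neighbouring ring carbon. The product side holds a single molecule, the beta-lactone. The new bond C2-C9 joins the chlorine-bearing carbon of the ketene to the aldehyde carbon. The new bond C4-O7 joins the central ketene carbon to the aldehyde oxygen. C2-C4 drops to a single bond, and C9-O7 drops to a single bond. The product holds a four-membered ring of one oxygen and three carbons, with a carbonyl group on one of those carbons. C2 and C9 are the two stereocentres of the product, each drawn with a defined configuration.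

Electronic energies in the gas phase are used throughout; one set of geometries, optimised at B3LYP-D3(BJ)/def2-SVP, serves both levels; reaction energies are differences between the separate, relaxed molecules of the two sides. From B3LYP/def2-SVP to B3LYP-D3(BJ)/def2-SVP this step's reaction energy goes from -28.4 kcal/mol to -35.2 kcal/mol, a shift of -6.8 kcal/mol. Among the 383 steps counted for this class, shifts run from -7.2 kcal/mol to -4.3 kcal/mol in eight cases of ten, with a median of -5.6 kcal/mol; among those counted, this step lies inside that span. For a further step of this class, take 5.6 kcal/mol off the value at B3LYP/def2-SVP, and the result estimates that step's reaction energy at B3LYP-D3(BJ)/def2-SVP, give or take 1.6 kcal/mol, as far as that span reaches from the median; that margin is on the change of level alone. Worked on this step, -28.4 kcal/mol less 5.6 kcal/mol makes -34.0 kcal/mol; the value computed at B3LYP-D3(BJ)/def2-SVP is -35.2 kcal/mol, 1.2 kcal/mol away, inside the margin.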